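Put yourself in the forecaster's seat for a moment. On seeing the structures, the forecaster thought of a lone water molecule that would have to do everything itself, with nothing to catalyse the step and nothing to relay the proton. Here is what was on the page: `CC1N[C:3](C)(C)[C:8]1=O.[OH2:7]>>CC(N[CH:3](C)C)[C:8](=O)[OH:7]`. The ketone is a ring of four atoms, three carbons and one nitrogen. C3 carries two methyl groups and sits next to the nitrogen. C8 is the carbonyl carbon. The ring bond C3-C8 breaks and the water bond O7-H7 breaks, while C8-O7 forms and C3-H7 forms, which leaves an open-chain amino acid. The reacting atoms make a ring of four atoms at the transition state.

How did the reasoning go from there? The forecaster reasoned that a four-centre exchange of this sort should be costly, since the hydrogen would have to go to a carbon that was becoming carbanion-like. It reasoned that the forming and breaking bonds would be forced into an acute arrangement with poor overlap. The forecaster thought the nitrogen lone pair would do little for negative charge on C3, and it thought the methyl groups would make matters worse. On the other side of the balance, the forecaster argued that O7 would attack an electrophilic carbon and that the growing acid group would be a good sink. It expected the opening of the small ring to take something off the barrier as well. For the hydrogen, the forecaster pictured a place roughly midway between oxygen and carbon. It expected the hydrogen to lie somewhat closer to O7, since a strong bond to oxygen would be traded for a weaker bond to carbon, but that reasoning is mistaken: by Hammond's postulate, such a trade on its own would shift the hydrogen towards carbon. With making and breaking in balance, the forecaster expected a central transition state.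

Now you can turn to the calculation, and names come before anything else: partner A is `[OH2:7]`, which bears H7 and O7, and partner B is `CC1N[C:3](C)(C)[C:8]1=O`, which bears C3 and C8. Where is the hydrogen at the saddle point? The optimised structure has a C3-H7 distance of 1.51 Å at the transition state. The forecast of 1.45 Å for C3-H7 was 0.06 Å too short, which counts as a hit. On the water side of the same hydrogen you find an O7-H7 distance of 1.18 Å, set against an O7-H7 distance of 0.97 Å at the reactant end of the path. For that bond, the blind forecast of 1.20 Å for O7-H7 at the transition state was 0.02 Å too long, which counts as a hit. The heavy atoms complete the ring with a C8-O7 distance of 1.79 Å and a C3-C8 distance of 2.08 Å.

How high is the saddle point? A word on conventions before any energy: the level is ωB97M-V/def2-TZVP//B3LYP-D3(BJ)/def2-SVP in the gas phase and the energies are given in electronic energy, unless something else is named; a barrier is counted from the separated molecules. Splitting the climb between the two molecules, the electronic distortion energy of partner A at B3LYP-D3(BJ)/def2-SVP in the gas phase, 17.5 kcal/mol, is smaller than that of partner B, 40.3 kcal/mol. Against these costs stands an electronic interaction energy of -11.0 kcal/mol between the two distorted partners at the transition state at B3LYP-D3(BJ)/def2-SVP in the gas phase. At the geometry's own level you get a barrier in electronic energy above the separated molecules at B3LYP-D3(BJ)/def2-SVP in the gas phase that comes to 46.9 kcal/mol. The refined energy yields a barrier in electronic energy above the separated molecules at ωB97M-V/def2-TZVP//B3LYP-D3(BJ)/def2-SVP in the gas phase that comes to 56.5 kcal/mol. The blind forecast of 62.0 kcal/mol for the barrier in electronic energy above the separated molecules at ωB97M-V/def2-TZVP//B3LYP-D3(BJ)/def2-SVP in the gas phase was 5.5 kcal/mol too high.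

How far have the bonds come at that point? You need one more convention: bond orders are Wiberg bond orders in the IAO basis and charges are IAO charges, at B3LYP-D3(BJ)/def2-SVP. Bond by bond, C3-C8 has made 62% of its change in bond order at the transition state, and C3-H7 has made 31% of its change in bond order. Over the whole ring, the four forming and breaking bonds have made 46% of their change in bond order on average. As to where the saddle point lies on the path, the blind forecast that the transition state would be central holds: the saddle point is central.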